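Start with the bonds to make and break in `C[C:4](=[O:5])[N:2](C)[Si:6](C)(C)c1ccoc1>>C/[C:4]([O:5][Si:6](C)(C)c1ccoc1)=[N:2]\C`. Si6-O5 forms. Si6-N2 breaks. The step drawn here, read from left to right, is a 1,3-shift of a silyl group from nitrogen to oxygen.

The reactant is a silylated amide. Its carbonyl carbon C4 carries a methyl group, a double bond to O5 and a single bond to N2. N2 is the amide nitrogen, and it has three neighbours: C4, a methyl group and Si6. Silicon Si6 has four neighbours: N2, two methyl groups and a furan ring. The furan is a ring of five atoms, four carbons and one oxygen, with two carbon-carbon double bonds as drawn, and it is joined to silicon through a ring carbon one atom removed from the ring oxygen. In the reactant O5 is a terminal oxygen, bonded to C4 alone. Both sides of the arrow hold the same atoms, and one molecule is drawn on each side.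

Besides the two bonds at silicon, two further bonds change inside the amide unit. N2-C4 rises to a double bond. C4-O5 drops to a single bond.

The product is a silyl imidate. New in it are the N2-C4 double bond and the Si6-O5 bond: O5 now bears C4 and Si6, and N2 now bears C4 and its methyl group. Silicon keeps its two methyl groups and the furan ring, and C4 keeps its methyl group.

Geometries from B3LYP-D3(BJ)/def2-SVP; on them electronic energies in the gas phase, barriers from the reactant at its lowest located minimum. Between B3LYP-D3(BJ)/def2-SVP and B3LYP-D3(BJ)/def2-TZVP this step's barrier moves by -0.9 kcal/mol: from 18.3 kcal/mol to 17.4 kcal/mol. The 77 steps of its class computed alike show -0.5 kcal/mol in the median for that change, eight of ten between -0.9 kcal/mol and -0.1 kcal/mol: this step lies at the lower edge of that span. Add the class's median to a barrier at B3LYP-D3(BJ)/def2-SVP: in eight of ten or more of these steps the sum lay within 0.4 kcal/mol of the barrier at B3LYP-D3(BJ)/def2-TZVP; on a next step of the class allow for as much. For this step the sum is 17.8 kcal/mol and the barrier at B3LYP-D3(BJ)/def2-TZVP 17.4 kcal/mol: 0.4 kcal/mol apart, within the allowance.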